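I start from the step as drawn: `[CH:2]#[N+:8][CH2-:1].COC(OC)/[CH:9]=[CH:5]/C>>COC(OC)[C@@H:9]1[CH2:1][N:8]=[CH:2][C@H:5]1C`.

Two bonds have to be made: C2-C5 and C1-C9. I see none marked to break outright. C5-C9 drops to a single bond, and C2-N8 drops from a triple to a double bond. C1 is the methylene end of the three-atom unit and C2 is its other end, with N8 between them. On the other partner, C9 carries the carbon with two methoxy groups and C5 carries the methyl group. Those groups take no part in the drawn change. Joining both ends closes a five-membered ring of C1, N8, C2, C5 and C9. C5 and C9 are drawn as stereocentres in the product. The step drawn here, read from left to right, is a 1,3-dipolar cycloaddition of a nitrile ylide to an alkene.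

Now the energy. The saddle point and the minima on both sides were optimised at B3LYP-D3(BJ)/def2-SVP. Every other level I use is a single point on those geometries. I have three questions. How high is the barrier at the geometry's own level? What does each other level give? In which direction, and by how much, does each one differ from the geometry's own level?

One convention comes before any number: unless something else is named, barriers are counted from the separated molecules and given in electronic energy, in the gas phase, at B3LYP-D3(BJ)/def2-SVP. I begin with my reference, where the calculation gives a 3.3 kcal/mol barrier above the separated molecules, in electronic energy at B3LYP-D3(BJ)/def2-SVP in the gas phase. I take the other levels one at a time and keep to that order. The first single point brings a 9.8 kcal/mol barrier above the separated molecules, in electronic energy at B3LYP/6-31G(d)//B3LYP-D3(BJ)/def2-SVP in the gas phase. The second has a 5.9 kcal/mol barrier above the separated molecules, in electronic energy at B3LYP-D3(BJ)/def2-TZVP//B3LYP-D3(BJ)/def2-SVP in the gas phase. I change functional now, and here I find a 5.6 kcal/mol barrier above the separated molecules, in electronic energy at ωB97X-D/def2-SVP//B3LYP-D3(BJ)/def2-SVP in the gas phase. The final single point yields a 6.4 kcal/mol barrier above the separated molecules, in electronic energy at ωB97M-V/def2-TZVP//B3LYP-D3(BJ)/def2-SVP in the gas phase.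

Now I turn to the far end of the step, the ring `COC(OC)[C@@H]1CN=C[C@H]1C` set against the two starting molecules. My reference level has a -72.3 kcal/mol reaction energy between the separate, relaxed molecules of the two sides, in electronic energy at B3LYP-D3(BJ)/def2-SVP in the gas phase. Next in my order stands a -67.7 kcal/mol reaction energy between the separate, relaxed molecules of the two sides, in electronic energy at B3LYP/6-31G(d)//B3LYP-D3(BJ)/def2-SVP in the gas phase. After that I write down a -66.6 kcal/mol reaction energy between the separate, relaxed molecules of the two sides, in electronic energy at B3LYP-D3(BJ)/def2-TZVP//B3LYP-D3(BJ)/def2-SVP in the gas phase. With the change of functional I note a -81.6 kcal/mol reaction energy between the separate, relaxed molecules of the two sides, in electronic energy at ωB97X-D/def2-SVP//B3LYP-D3(BJ)/def2-SVP in the gas phase. The final entry is a -78.0 kcal/mol reaction energy between the separate, relaxed molecules of the two sides, in electronic energy at ωB97M-V/def2-TZVP//B3LYP-D3(BJ)/def2-SVP in the gas phase.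

That leaves my third question, and I go back to the barriers, level by level. Starting again at the top of my order, in electronic energy in the gas phase, the change from B3LYP-D3(BJ)/def2-SVP to B3LYP/6-31G(d)//B3LYP-D3(BJ)/def2-SVP raises the barrier, counted from the separated molecules, by 6.5 kcal/mol. Second, in electronic energy in the gas phase, the change from B3LYP-D3(BJ)/def2-SVP to B3LYP-D3(BJ)/def2-TZVP//B3LYP-D3(BJ)/def2-SVP raises the barrier, counted from the separated molecules, by 2.6 kcal/mol. Third, in electronic energy in the gas phase, the change from B3LYP-D3(BJ)/def2-SVP to ωB97X-D/def2-SVP//B3LYP-D3(BJ)/def2-SVP raises the barrier, counted from the separated molecules, by 2.3 kcal/mol. Finally, in electronic energy in the gas phase, the change from B3LYP-D3(BJ)/def2-SVP to ωB97M-V/def2-TZVP//B3LYP-D3(BJ)/def2-SVP raises the barrier, counted from the separated molecules, by 3.1 kcal/mol.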